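`N#CC[N:1]=[N+:5]=[N-:9].C[C:7](C=O)=[CH2:3]`

On first seeing the two structures, the forecaster pictured a single ring closure, in which the three-nitrogen unit of the azide would add across the carbon-carbon double bond of the enal. The drawn structures say what must happen: N1-C7 forms and N9-C3 forms, and the product carries a five-membered ring that holds all three nitrogens and both alkene carbons. C7 bears a methyl group and the formyl group, while C3 is a plain methylene end. N1 carries the cyanomethyl group, and N9 is the free end of the azide.

The forecaster reasoned that the conjugated aldehyde should leave the alkene short of electrons. It mistakenly reasoned that the filled orbital of the azide would be weighted toward N9, though in an azide that orbital is larger on the substituted nitrogen, here N1; it also reasoned that the empty orbital of the enal would be weighted toward C3. On that basis, the forecaster expected the contact between N9 and C3 to be tight at the saddle point, with a distance it thought normal for a partly made bond of this kind. For the other contact the forecaster argued that C7 would be harder to reach, since it should end up bonded to four non-hydrogen neighbours, and that N1-C7 should be stretched out. On the barrier, the forecaster thought that the cyano group would weaken the azide as a giver of electrons. It reasoned that the methyl group on C7 would add cost and would make the alkene a weaker taker. The forecaster assumed that azides would be slow with plain alkenes anyway, and that joining two molecules into one should cost entropy on top. As to the position of the saddle point, the forecaster judged that bonding would be only partly developed while the alkene carbons should already be bending out of flatness, and it concluded that the transition state would be central.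

Now to the computed result. For naming, partner A is `N#CC[N:1]=[N+:5]=[N-:9]`, which bears N1, N5 and N9, and partner B is `[CH2:3]=[C:7](C)C=O`, which bears C3 and C7. The reacting atoms form a ring of five atoms at the saddle point, with the formyl group s-trans to the reacting carbon-carbon double bond, and the path runs in one stage. The optimised saddle point has an N9-C3 distance of 2.04 Å at the transition state. At this contact, the forecast of 2.05 Å for N9-C3 was 0.01 Å too long, which counts as a hit. On the side of the carbon that bears the methyl and formyl groups, the same structure shows an N1-C7 distance of 2.21 Å. The forecast of 2.40 Å for N1-C7 was 0.19 Å too long.

Distances say where the atoms stand; bond orders say how much bonding is there. A word on definitions: the charges are IAO charges and the bond orders are of Wiberg's kind, in the IAO basis, at B3LYP-D3(BJ)/def2-SVP. By that measure, N9-C3 has made 43% of its change in bond order at the transition state, and N1-C7 has made 29% of its change in bond order. Across the pair, the two forming bonds have made 36% of their change in bond order on average. Regarding the position of the saddle point along the path, the blind forecast that the transition state would be central does not hold: the transition state is early.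

That leaves the height of the climb, and the convention comes with it: barriers are counted from the separated molecules; unless something else is named they are given in free energy (low modes after Grimme, 1 atm), in the gas phase, at B3LYP-D3(BJ)/def2-TZVP//B3LYP-D3(BJ)/def2-SVP. Splitting the electronic energy into parts, the 23.2 kcal/mol of electronic energy to distort partner A, the 7.2 kcal/mol of electronic energy to distort partner B and the electronic interaction energy of -20.1 kcal/mol between them add up to the barrier of 10.3 kcal/mol in electronic energy above the separated molecules at B3LYP-D3(BJ)/def2-SVP in the gas phase. The free energy is the figure a chemist plans around, and here the calculation arrives at a 29.5 kcal/mol barrier in free energy (low modes after Grimme, 1 atm) above the separated molecules at B3LYP-D3(BJ)/def2-TZVP//B3LYP-D3(BJ)/def2-SVP in the gas phase. For this quantity, the blind forecast of 27.0 kcal/mol for the barrier in free energy (low modes after Grimme, 1 atm) above the separated molecules at B3LYP-D3(BJ)/def2-TZVP//B3LYP-D3(BJ)/def2-SVP in the gas phase was 2.5 kcal/mol too low.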